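We have two bonds to make in `CC1(C)CC(=O)[N-:5][N+:4]1=[CH2:2].N#CC[N:9]=[CH2:6]>>CC1(C)CC(=O)[N:5]2[N:4]1[CH2:2][N:9](CC#N)[CH2:6]2`: C2-N9 and N5-C6. No bond breaks outright; C2-N4 drops to a single bond, and N9-C6 drops to a single bond. C2 is the methylene end on N4, and N5 is the negatively charged nitrogen beside the carbonyl group. C6 is the methylene end of the imine, whose nitrogen N9 carries the cyanomethyl group. The product is two five-membered rings sharing one bond. The step drawn here, read from left to right, is a 1,3-dipolar cycloaddition of an azomethine imine to an imine. The saddle point between the two ends is the exo one.

Now, what do we mean when we quote the barrier of this step? Which kind of energy do we take, and from which zero do we count? What follows is electronic energy at ωB97M-V/def2-TZVP on geometries from B3LYP-D3(BJ)/def2-SVP in the gas phase, with each barrier counted from the separated molecules, wherever nothing else is named. We start with the bare electronic energy, where the calculation gives a 6.5 kcal/mol barrier at ωB97M-V/def2-TZVP//B3LYP-D3(BJ)/def2-SVP in the gas phase, in electronic energy, above the separated molecules. With zero-point energy included, the figure becomes an 8.3 kcal/mol barrier at ωB97M-V/def2-TZVP//B3LYP-D3(BJ)/def2-SVP in the gas phase, in electronic energy with zero-point energy, above the separated molecules. Enthalpy comes next, with a 7.7 kcal/mol barrier at ωB97M-V/def2-TZVP//B3LYP-D3(BJ)/def2-SVP in the gas phase, in enthalpy, above the separated molecules. In free energy we arrive at a 21.7 kcal/mol barrier at ωB97M-V/def2-TZVP//B3LYP-D3(BJ)/def2-SVP in the gas phase, in free energy (harmonic, 1 atm), above the separated molecules. The treatment of the low modes brings us to a 22.1 kcal/mol barrier at ωB97M-V/def2-TZVP//B3LYP-D3(BJ)/def2-SVP in the gas phase, in free energy (low modes after Grimme, 1 atm), above the separated molecules.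

What about the standard state? The standard state of a free energy for dissolved species is the fixed reference concentration at which each species is counted. On that footing, the harmonic treatment stands at a 19.8 kcal/mol barrier at ωB97M-V/def2-TZVP//B3LYP-D3(BJ)/def2-SVP in the gas phase, in free energy (harmonic, 1 M), above the separated molecules. The low-mode treatment stands at a 20.2 kcal/mol barrier at ωB97M-V/def2-TZVP//B3LYP-D3(BJ)/def2-SVP in the gas phase, in free energy (low modes after Grimme, 1 M), above the separated molecules.

Next we move the zero. The climb now comes out as a 17.5 kcal/mol barrier at ωB97M-V/def2-TZVP//B3LYP-D3(BJ)/def2-SVP in the gas phase, in electronic energy, above the complex of the two partners. Turning to free energy, we have a 20.1 kcal/mol barrier at ωB97M-V/def2-TZVP//B3LYP-D3(BJ)/def2-SVP in the gas phase, in free energy (harmonic, 1 atm), above the complex of the two partners. We can also compare the two zeros directly: counted from the complex of the two partners the barrier in electronic energy at B3LYP-D3(BJ)/def2-SVP in the gas phase is 13.3 kcal/mol higher than counted from the separated molecules. The depth of the complex is no sharp number here: in a double-zeta basis close partners borrow each other's basis functions, and that lowers both the complex and the transition state by a few kcal/mol against the separated molecules.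

Where does the step lead? The path has a -21.8 kcal/mol reaction energy at B3LYP-D3(BJ)/def2-SVP in the gas phase, in electronic energy, between the minima at the two ends of the path. The step has a -25.7 kcal/mol reaction energy at ωB97M-V/def2-TZVP//B3LYP-D3(BJ)/def2-SVP in the gas phase, in electronic energy, between the minima at the two ends of the path.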